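Student: Here is the step, `C[N+:5](C)([O-:4])[CH2:9]/[CH:1]=[CH:2]/c1cc(F)cc(F)c1>>C[N:5](C)[O:4][C@H:2](c1cc(F)cc(F)c1)[CH:1]=[CH2:9]`: what does its transition state look like, and how high is the barrier?

Tutor: On seeing these structures the forecaster thought of a single cyclic movement, in which O4 would reach across to C2 while N5 would let go of C9. The step drawn here, read from left to right, is a [2,3]-Meisenheimer rearrangement of an allylic amine oxide.

Let us read the drawing slowly, since everything else grows from it. In the left-hand structure N5 carries two methyl groups, O4 and C9, with a formal positive charge on N5 and a formal negative charge on O4. C9 is a methylene group joined to C1, C1 is double-bonded to C2, and C2 carries a benzene ring with two fluorine atoms. In the right-hand structure O4 is joined to C2, N5 keeps its two methyl groups and its link to O4 and has no formal charge, and the double bond lies between C1 and C9. So C2-O4 forms and C9-N5 breaks. C1-C9 rises to a double bond, and C2-C1 drops to a single bond. The first two of these are the bonds to keep an eye on.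

Now back to the forecast. The forecaster reasoned that the step should be strongly downhill. It reasoned that the formal charges on N5 and O4 would disappear, and that the new carbon-oxygen bond would be stronger than the carbon-nitrogen bond given up. The forecaster expected the aryl ring on C2 to share any developing positive character and to make twisting the alkene cheaper. It thought the two fluorine atoms would slightly weaken that help, and it judged that the barrier should be something other than tiny. The forecaster expected an early transition state because the reaction should be strongly downhill. The forecaster pictured C9-N5 as only partly stretched and C2-O4 as still long at that point.

With those expectations set down, we can turn to the computed structures. The calculation locates a transition state with a single imaginary frequency of 105i cm-1.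

Take the bond that breaks. The path opens with C9-N5 at 1.55 Å at the reactant end of the path, and the optimised saddle point has C9-N5 at 2.23 Å at the transition state. The forecast of 2.05 Å for C9-N5 is 0.18 Å shorter than the calculated value.

Now the bond that forms. Here the saddle point has C2-O4 at 2.21 Å. The forecast of 2.20 Å for C2-O4 is 0.01 Å shorter than the calculated value and counts as a hit. The path closes with C2-O4 at 1.42 Å at the product end of the path.

How far has each bond come? By bond order is meant the Wiberg bond order in the IAO basis, by charge the IAO charge, at B3LYP-D3(BJ)/def2-SVP. The saddle point shows C2-O4 with a bond order of 0.28 at the transition state and C9-N5 with a bond order of 0.30. The carbon chain carries C1-C9 with a bond order of 1.48 and C2-C1 with a bond order of 1.44. C2-O4 has covered 27% of the way to its product bond order, and C9-N5 has covered 65% of the way to its product bond order. The two forming and breaking bonds have made 46% of their change in bond order on average, with a synchronicity of 0.59 at the transition state. The blind forecast that the transition state would be early does not hold: the transition state is central. At the transition state, C9-N5 is further along than C2-O4.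

Turning to the motion across the saddle point, C2-O4 makes up 37% of the stretching of the two forming and breaking bonds in the imaginary mode, and C9-N5 makes up 63% of the stretching of the two forming and breaking bonds in the imaginary mode.

The charges on the reacting atoms come in pairs. For oxygen the pair is a charge of -0.70 e on O4 at the reactant end of the path and a charge of -0.45 e on O4 at the transition state. For nitrogen it is a charge of 0.29 e on N5 at the reactant end of the path and a charge of 0.16 e on N5 at the transition state. The two carbon ends of the chain show a charge of -0.16 e on C9 at the reactant end of the path and a charge of -0.26 e on C9 at the transition state, then a charge of -0.11 e on C2 at the reactant end of the path and a charge of -0.06 e on C2 at the transition state.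

That leaves your question about height. What follows is electronic energy with zero-point energy at ωB97M-V/def2-TZVP on geometries from B3LYP-D3(BJ)/def2-SVP in the gas phase wherever nothing else is named, with each barrier counted from the minimum at the reactant end of the path. Taking the two ends of the path, the calculation gives a reaction energy in electronic energy with zero-point energy between the minima at the two ends of the path at ωB97M-V/def2-TZVP//B3LYP-D3(BJ)/def2-SVP in the gas phase that comes to -12.5 kcal/mol. Crossing the saddle point between them takes a barrier in electronic energy with zero-point energy above the minimum at the reactant end of the path at ωB97M-V/def2-TZVP//B3LYP-D3(BJ)/def2-SVP in the gas phase that comes to 18.5 kcal/mol. The blind forecast of 22.0 kcal/mol for the barrier in electronic energy with zero-point energy above the minimum at the reactant end of the path at ωB97M-V/def2-TZVP//B3LYP-D3(BJ)/def2-SVP in the gas phase lies 3.5 kcal/mol over the calculated value.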